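`O=[C:5]1[CH:2]=[C:7](Cl)[C@@H:6]1F>>O=[C:5]=[CH:2]/[C:7](Cl)=[CH:6]\F`

`CC(C)(C)[C@@H:6]1[C:5](=O)[CH:2]=[C:7]1Cl>>CC(C)(C)/[CH:6]=[C:7](/Cl)[CH:2]=[C:5]=O`

Each of the two reactions drawn here, read from left to right, is an electrocyclic ring opening of a cyclobutenone to a vinylketene.

The fluoro member and the tert-butyl member start from the same kind of molecule: a four-membered ring of carbons holding a ketone, a carbon-carbon double bond with a chlorine on it, and one saturated carbon with a hydrogen on it. Going round the ring by the labels, C5 is the ketone carbon, C2 carries a hydrogen, C7 carries the chlorine, and C6 closes the ring back onto C5. In each reaction as drawn, C5-C6 breaks and no new bond forms between separate atoms. Breaking that bond opens the ring into a chain of four carbons. Along this chain, C5-C2 rises to a double bond, C7-C6 rises to a double bond, and C2-C7 drops to a single bond.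

The one group that changes sits directly on C6, an atom that loses a bond: a fluorine in the fluoro member, a tert-butyl group in the tert-butyl member. Each product has the ketene unit, the oxygen with C5 and C2, at one end of the chain. The chlorine remains on C7, and C6 at the other end carries a hydrogen and the changed group.

For either member a barrier is the height above the reactant at its lowest located minimum; electronic energy and the gas phase apply to every barrier here; the energies at both levels rest on the geometries optimised at B3LYP-D3(BJ)/def2-SVP; two barriers that lie 1.0 kcal/mol or less apart count as too close to call.

At M06-2X/def2-TZVP the calculation gives 34.4 kcal/mol for the fluoro member and 30.8 kcal/mol for the tert-butyl member: the two lie 3.6 kcal/mol apart, and the tert-butyl member has the lower barrier.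

The fluoro member's barrier stands at 35.2 kcal/mol and the tert-butyl member's at 31.6 kcal/mol at ωB97M-V/def2-TZVP, a gap of 3.6 kcal/mol with the tert-butyl member as the lower.

The barriers move by +0.8 kcal/mol for the fluoro member and by +0.8 kcal/mol for the tert-butyl member between M06-2X/def2-TZVP and ωB97M-V/def2-TZVP; the gap, the tert-butyl member's barrier less the fluoro member's, stays at -3.6 kcal/mol: unchanged to the tenth.

With 350 pairs of 307 reactions of this class counted, the sizes of the moves have these medians: 0.8 kcal/mol for a barrier, 0.2 kcal/mol for a gap; for eight of ten gaps the move is 0.4 kcal/mol or less; counted over the 223 pairs whose gap is called at M06-2X/def2-TZVP: the same order at ωB97M-V/def2-TZVP in 205, the other order in none, too close to call in 18; the count takes in this pair too.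

With a further pair of the class in view, the gap at ωB97M-V/def2-TZVP is estimated as the gap at M06-2X/def2-TZVP, plus or minus 0.4 kcal/mol in eight cases of ten; a single barrier is another matter: its median move, 0.8 kcal/mol, is at least twice the gap's, 0.2 kcal/mol; what is counted is what the change of level does to a pair's gap, not the error of either level.

This pair's gap moves by 0.0 kcal/mol, within the allowance of 0.4 kcal/mol; the order of the two holds, with the tert-butyl member the lower at M06-2X/def2-TZVP as at ωB97M-V/def2-TZVP.

How often such an estimate holds was counted on some computed cases of the class; for further cases it may hold less often.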